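`CC[S:2]([CH2:8][CH3:9])=[N:7]S(=O)(=O)c1ccc(F)cc1`

In the reactant, sulfur S2 carries two ethyl groups and is drawn with a double bond to N7. N7 has one further substituent, a sulfonyl group, whose sulfur bears two oxo groups and a benzene ring with fluorine para to that sulfur. The labels mark one of the ethyl groups on S2 as the reacting one: its methylene carbon C8 is bonded to S2 and carries two hydrogens, and its methyl carbon C9 carries three hydrogens, one of them H9. The reaction as drawn is `CC[S:2]([CH2:8][CH3:9])=[N:7]S(=O)(=O)c1ccc(F)cc1>>[CH2:9]=[CH2:8].CC[S:2][NH:7]S(=O)(=O)c1ccc(F)cc1`. As drawn, from left to right, this step is a syn elimination of a sulfilimine over five centres, the nitrogen taking the beta hydrogen, giving an alkene and a sulfenamide.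

On the left stands one molecule, the sulfilimine `CC[S:2]([CH2:8][CH3:9])=[N:7]S(=O)(=O)c1ccc(F)cc1`. On the right stand two: the alkene `[CH2:9]=[CH2:8]`, which is ethene, built from C8 and C9 with two hydrogens on each, and the sulfenamide `CC[S:2][NH:7]S(=O)(=O)c1ccc(F)cc1`. One bond forms, H9-N7, as H9 passes from C9 to N7. Two bonds break, H9-C9 and C8-S2. C9-C8 rises to a double bond. The sulfur-nitrogen bond is drawn double on the left and single on the right. In the sulfenamide, S2 carries the second ethyl group and its bond to N7, and N7 carries the former H9 and the sulfonyl group with its fluorinated ring. S2 has three neighbours in the reactant and two in the sulfenamide; N7 has two in the reactant and three in the sulfenamide.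

Each reaction energy is taken between the separate, relaxed molecules of the two sides; one set of geometries, optimised at B3LYP-D3(BJ)/def2-SVP, serves both levels; the energies are electronic, in the gas phase. At M06-2X/def2-TZVP this step's reaction energy is 6.2 kcal/mol; at ωB97M-V/def2-TZVP it is 7.3 kcal/mol: the reaction energy shifts by +1.1 kcal/mol. In this class, with 95 steps counted, the median shift is +1.0 kcal/mol, with eight of ten between +0.6 kcal/mol and +1.4 kcal/mol; this step, one of those counted, lies inside that span. Given a further step of the class, the estimate of the reaction energy at ωB97M-V/def2-TZVP is the value at M06-2X/def2-TZVP plus 1.0 kcal/mol, allowing 0.4 kcal/mol, that span's farthest reach from its median; the margin tells how well the one level can stand in for the other in this class, not how accurate either is. On this step: 6.2 kcal/mol plus 1.0 kcal/mol gives 7.2 kcal/mol; the value computed at ωB97M-V/def2-TZVP is 7.3 kcal/mol, a gap of 0.1 kcal/mol, inside the margin; if the 1.0 kcal/mol is left out, the gap comes to 1.1 kcal/mol.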